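Notes to self on this ring opening. The forecaster could see the structures, the bonds that change, the level and the medium. It could see no number of the calculation: no energy, no length, no charge. The step as drawn is `C/C=N\C[C:2]1(C)[NH:9][CH:8]1C>>C/C=N\C[C-:2](C)/[NH+:9]=[CH:8]/C`.

Reading the left side first. C2, N9 and C8 make a three-membered ring. C2 carries a methyl group and a methylene group, and that methylene leads on to the nitrogen of an imine. C8 carries a methyl group and a hydrogen, and N9 carries a hydrogen. On the right side the ring is gone: C2-C8 breaks, C8-N9 rises to a double bond, and the drawing puts a formal negative charge on C2 and a formal positive charge on N9. The imine end of the molecule is drawn the same on both sides.

The forecaster reasoned that the lone pair on N9 would swing into conjugation as the ring bond stretched. It reasoned that neither carbon end had a group able to soak up the negative charge. The hydrogen on N9 would give no help either. The forecaster thought the imine stood one saturated carbon away, too far off to conjugate. The forecaster concluded that the open form would be poorly stabilised and would lie far uphill. The forecaster inferred a late transition state that would look like the open form. It expected the ring bond to be largely broken at that point, with the two carbons still short of being separate ends of the dipole. It expected the climb to the open form to set the barrier.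

On to the saddle point itself. The optimised structure has a single imaginary frequency of 304i cm-1, and the path has a single stage. For the ring bond, the calculation has C2-C8 at 1.49 Å at the reactant end of the path and C2-C8 at 2.10 Å at the transition state. The forecast of 2.10 Å for C2-C8 came out exactly right, which counts as a hit.

Next question: how far has each bond travelled at the saddle point? The charges are IAO charges and the bond orders are of Wiberg's kind, in the IAO basis, at B3LYP-D3(BJ)/def2-SVP. The structure shows a bond order of 0.56 for C2-C8 at the transition state, beside a bond order of 1.21 for C2-N9 and a bond order of 1.19 for C8-N9. C2-C8 has made 68% of its change in bond order. On where the saddle point sits along the path, the blind forecast that the transition state would be late holds: this is a late transition state.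

The charges are worth a look too, each ring carbon compared with itself along the path. The first carbon shows 0.12 e on C2 at the reactant end of the path and 0.09 e on C2 at the transition state. The second shows -0.02 e on C8 at the reactant end of the path and -0.13 e on C8 at the transition state.

Now the energies. Unless something else is named, an energy here is an electronic energy at ωB97M-V/def2-TZVP on geometries from B3LYP-D3(BJ)/def2-SVP in the gas phase, and a barrier is counted from the minimum at the reactant end of the path. Between the ring and the open form the calculation places a reaction energy of 31.1 kcal/mol in electronic energy between the minima at the two ends of the path at ωB97M-V/def2-TZVP//B3LYP-D3(BJ)/def2-SVP in the gas phase. What remains is the height of the saddle point. With the saddle point and the minima on both sides kept as optimised at B3LYP-D3(BJ)/def2-SVP, the barrier in electronic energy above the minimum at the reactant end of the path in the gas phase comes to 45.0 kcal/mol at B3LYP-D3(BJ)/def2-SVP, 53.0 kcal/mol at M06-2X/def2-TZVP and 52.6 kcal/mol at ωB97M-V/def2-TZVP. The blind forecast of 42.0 kcal/mol for the barrier in electronic energy above the minimum at the reactant end of the path at ωB97M-V/def2-TZVP//B3LYP-D3(BJ)/def2-SVP in the gas phase came out 10.6 kcal/mol too low.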